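Student: Given `CO[C:2]1=[CH:8][C:7](=O)[C@@H:5]1[Si](C)(C)C>>CO/[C:2]([CH:8]=[C:7]=O)=[CH:5]/[Si](C)(C)C`, what has to happen to the bonds, and how high is the climb?

Tutor: Let us take the bonds one at a time, using the atom labels in your drawing. One bond has to break: C7-C5, the link between the carbonyl carbon C7 and the carbon C5. No new bond forms between atoms that start apart. The other three changes are changes of order. C7-C8 rises to a double bond. C2-C5 rises to a double bond. C8-C2 drops to a single bond.

Now read the two structures side by side. The reactant, `CO[C:2]1=[CH:8][C:7](=O)[C@@H:5]1[Si](C)(C)C`, holds a four-membered ring. Going round that ring you meet C2, which carries the methoxy group; C8, which carries one hydrogen; C7, which carries the carbonyl oxygen; and C5, which carries one hydrogen and the trimethylsilyl group. The double bond of the ring lies between C2 and C8. The product, `CO/[C:2]([CH:8]=[C:7]=O)=[CH:5]/[Si](C)(C)C`, is an open chain: C5, then C2, then C8, then C7, with the oxygen at the end of the chain. Every group stays on the atom that carried it in the reactant.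

The step drawn here, read from left to right, is an electrocyclic ring opening of a cyclobutenone to a vinylketene.

That leaves three things open. Where along the path does the transition state lie? How high is the barrier? And does the path run straight through, or does it stop at an intermediate on the way?

To answer them we need two conventions. For the energies, the level is B3LYP-D3(BJ)/def2-SVP in the gas phase and the energies are given in electronic energy, unless something else is named; a barrier is counted from the minimum at the reactant end of the path. For the bonds, the charges are IAO charges and the bond orders are of Wiberg's kind, in the IAO basis.

Now let us walk the path from the reactant end. Take C7-C5 as the bond to watch, and look at it while the ring is still closed.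

2% into the stretch of the path in which the bonds change, the electronic energy at B3LYP-D3(BJ)/def2-SVP in the gas phase stands at 7.4 kcal/mol above the minimum at the reactant end of the path; C7-C5 is 1.65 Å long (bond order 0.85).

Keep your eye on the same bond. At what place on the stretch does C7-C5 reach the midpoint of its change?

C7-C5 reaches half of its change at 46% of the stretch of the path in which the bonds change.

And what is left of the link between C7 and C5 at the highest point of the path?

56% into the stretch of the path in which the bonds change, the electronic energy at B3LYP-D3(BJ)/def2-SVP in the gas phase stands at 21.1 kcal/mol above the minimum at the reactant end of the path; C7-C5 is 2.20 Å long (bond order 0.37). At 56% of that stretch the path is not yet at its end: the energy there lies 13.9 kcal/mol above the minimum at the product end of the path. The calculation finds a reaction energy of 7.2 kcal/mol in electronic energy between the minima at the two ends of the path at B3LYP-D3(BJ)/def2-SVP in the gas phase.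

How high is the barrier, then, which was your own question? The calculation gives a barrier in electronic energy above the minimum at the reactant end of the path at B3LYP-D3(BJ)/def2-SVP in the gas phase that comes to 21.1 kcal/mol. Beside it stands a barrier in electronic energy above the minimum at the reactant end of the path at ωB97M-V/def2-TZVP//B3LYP-D3(BJ)/def2-SVP in the gas phase that comes to 23.7 kcal/mol.

Where does the transition state lie? The transition state comes at 56% of the stretch of the path in which the bonds change. And what does the progress of the bonds say about its position? Judged by how far the bond changes have come, the transition state is late. Finally, how many stages does the path have? The path runs in one stage.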